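Start with what is drawn: `c1cccc(CNC(C(/[CH:1]=[CH:6]/c2ccccc2)=O)=O)c1.[CH:4]1[CH:9]=[CH:2]C[CH:8]=1.c1(Nc2c(=O)c(c2Nc2ccccc2)=O)ccccc1>>c1c(cccc1)CNC(C([C@@H:1]1[C@@H:6](c2ccccc2)[C@@H:2]2[CH:9]=[CH:4][C@H:8]1C2)=O)=O.O=c1c(Nc2ccccc2)c(c1=O)Nc1ccccc1`.

In kind, the step is a Diels-Alder reaction of an unsaturated carbonyl compound with a squaramide beside it.

C1 and C6 are the alkene carbons of the substrate. C1 is bonded to a ketone carbonyl, that carbonyl is bonded to an amide carbonyl, and C6 bears a phenyl group. In the cyclopentadiene, C2-C9 and C4-C8 are double bonds and C9-C4 is the single bond between them. The diphenylsquaramide stands unchanged on both sides. C6-C2 and C1-C8 form. C1-C6, C2-C9 and C4-C8 drop to single bonds, and C9-C4 turns into a double bond.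

Drawings fix which atoms are joined, but they fix neither an energy nor a distance. What has to be known is how high the saddle point lies and how long C6-C2 and C1-C8 are there. What can be argued from the drawings?

The forecaster was given the structures, the changing bonds, the method and the questions, and no number. The forecaster reasoned that the neighbouring carbonyl groups would make the alkene strongly electron-poor. It thought that the nitrogen-hydrogen groups of the diphenylsquaramide should draw further electron density out of the ketone. The forecaster expected the largest acceptor orbital coefficient on C6, the carbon remote from the ketone. Attack by C2 at C6 should therefore come first. It reasoned that C1-C8 should stay much longer, because C1 would take up enolate-like character. For the barrier, the forecaster reasoned that a reactive, pre-organised diene should add readily to an electron-poor dienophile bound to a donor. It assumed that stabilising contacts would exist between the partners on the reactant side, and that these would take their benefit out of the apparent barrier. It expected the lost styrene-type conjugation to raise the barrier somewhat.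

Now the calculation.

The origin of coordinates and energies is a neural network potential named OrbMol v2. The potential imitates ωB97M-V/def2-TZVPD. A small network trained on related steps at the potential's target DFT level corrected both geometries and energies.

Counting starts at the path's first minimum, in gas-phase electronic energy; at the start of the path the molecules form a single complex.

How high is the saddle point? The calculation arrives at an activation barrier of 15.6 kcal/mol. Just one starting arrangement and conformer of the partners was followed.

The blind guess of 14.0 kcal/mol for the barrier lay 1.6 kcal/mol too low.

How do the two sides compare in energy? This step carries a reaction energy that comes to -18.3 kcal/mol between the path's two minima, with the products together as one complex.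

Next, the geometry needs a yardstick. The product has C6-C2 measuring 1.57 Å at the end of the path and C1-C8 measuring 1.58 Å at the end of the path.

GFN2-xTB yielded the Wiberg bond orders.

What has become of the drawn diene and alkene bonds at the transition state? The transition state shows a bond order of 1.36 for C1-C6 in the transition structure, a bond order of 1.39 for C2-C9 and a bond order of 1.51 for C4-C8. The diene's drawn single bond carries a bond order of 1.40 for C9-C4.

And the new bonds? The saddle point has a bond order of 0.42 for C6-C2 and C6-C2 measuring 2.03 Å at the saddle point.

On this distance, the guess of 2.10 Å for C6-C2 lay 0.07 Å too long.

The same questions put to the bond at C1 bring a bond order of 0.18 for C1-C8 and C1-C8 measuring 2.44 Å in the transition structure.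

The guess of 2.65 Å for C1-C8 was 0.21 Å too long. A hydrogen bond that is not drawn joins a hydrogen on nitrogen of the diphenylsquaramide to a carbonyl oxygen (two bonds from C1) at all three points. The carbonyl group on the alkene lies under the diene (endo), and the other approach is not told here.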